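Notes to self on the allyl vinyl ether rearrangement `Clc1ccccc1/[CH:3]=[CH:2]\[O:4][CH2:1][CH:8]=[CH2:6]>>Clc1ccccc1[C@H:3]([CH2:6][CH:8]=[CH2:1])[CH:2]=[O:4]`.

Start with what the drawing shows. The reactant `Clc1ccccc1/[CH:3]=[CH:2]\[O:4][CH2:1][CH:8]=[CH2:6]` has an oxygen, O4, between two carbon pieces. On one side O4 is bonded to the vinyl carbon C2, which is double-bonded to C3, and C3 carries the chlorophenyl ring, with the chlorine on the ring carbon next to the point of attachment. On the other side O4 is bonded to the methylene C1, which is joined to C8, and C8 is double-bonded to the terminal methylene C6. No other substituent sits on the allyl part.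

In the product `Clc1ccccc1[C@H:3]([CH2:6][CH:8]=[CH2:1])[CH:2]=[O:4]` the aryl-bearing C3 has become a stereocentre with four different neighbours: the aryl ring, a hydrogen, the aldehyde carbon C2 and the methylene C6. Reading the two drawings against each other gives the bond list. C3-C6 forms. O4-C1 breaks. C2-O4 rises to a double bond, which is the aldehyde carbonyl. C1-C8 rises to a double bond, the new terminal alkene. C3-C2 drops to a single bond, and C8-C6 drops to a single bond. All of this happens in the same step.

At the saddle point the reacting atoms C3, C2, O4, C1, C8 and C6 form a ring of six atoms, and the shape is a chair. The saddle point and the minima on both sides were optimised at B3LYP-D3(BJ)/def2-SVP in the gas phase; every other level here is a single point on those structures.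

Questions to keep open: how high is the barrier at the geometry's own level? What does going to each of the other levels do to it, and by how much?

Convention for the energies: barriers are counted from the reactant at its lowest located minimum; unless something else is named they are given in electronic energy, in the gas phase, at B3LYP-D3(BJ)/def2-SVP.

Shifts before absolute values, going by the names of the levels. Keeping the same family name but with the other basis set, set against B3LYP-D3(BJ)/def2-SVP, B3LYP/6-31G(d)//B3LYP-D3(BJ)/def2-SVP raises the barrier, counted from the reactant at its lowest located minimum, by 4.8 kcal/mol, both in electronic energy in the gas phase (this shift includes the effect of dropping the dispersion correction). Next level: set against B3LYP-D3(BJ)/def2-SVP, M06-2X/6-311+G(d,p)//B3LYP-D3(BJ)/def2-SVP raises the barrier, counted from the reactant at its lowest located minimum, by 6.0 kcal/mol, both in electronic energy in the gas phase. With the other basis set under that name, set against B3LYP-D3(BJ)/def2-SVP, M06-2X/def2-TZVP//B3LYP-D3(BJ)/def2-SVP raises the barrier, counted from the reactant at its lowest located minimum, by 7.2 kcal/mol, both in electronic energy in the gas phase. For the remaining level, set against B3LYP-D3(BJ)/def2-SVP, ωB97X-D/def2-TZVP//B3LYP-D3(BJ)/def2-SVP raises the barrier, counted from the reactant at its lowest located minimum, by 6.7 kcal/mol, both in electronic energy in the gas phase.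

Now the barriers themselves, same order of levels: the barrier in electronic energy above the reactant at its lowest located minimum in the gas phase, always with the saddle point and the minima on both sides as optimised at B3LYP-D3(BJ)/def2-SVP, comes to 23.8 kcal/mol at B3LYP-D3(BJ)/def2-SVP, 28.6 kcal/mol at B3LYP/6-31G(d), 29.8 kcal/mol at M06-2X/6-311+G(d,p), 31.0 kcal/mol at M06-2X/def2-TZVP and 30.5 kcal/mol at ωB97X-D/def2-TZVP.

Reaction energies, kept apart from the barriers. The geometry's own level yields a -14.2 kcal/mol reaction energy in electronic energy between the separate, relaxed molecules of the two sides at B3LYP-D3(BJ)/def2-SVP in the gas phase. Then comes a -10.7 kcal/mol reaction energy in electronic energy between the separate, relaxed molecules of the two sides at B3LYP/6-31G(d)//B3LYP-D3(BJ)/def2-SVP in the gas phase. After that I have a -15.6 kcal/mol reaction energy in electronic energy between the separate, relaxed molecules of the two sides at M06-2X/6-311+G(d,p)//B3LYP-D3(BJ)/def2-SVP in the gas phase. The next entry is a -13.8 kcal/mol reaction energy in electronic energy between the separate, relaxed molecules of the two sides at M06-2X/def2-TZVP//B3LYP-D3(BJ)/def2-SVP in the gas phase. The remaining single point comes out as a -16.8 kcal/mol reaction energy in electronic energy between the separate, relaxed molecules of the two sides at ωB97X-D/def2-TZVP//B3LYP-D3(BJ)/def2-SVP in the gas phase.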